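`Fc1ccc([N:9]=[N+:4]=[N-:2])cc1.CC[C:7]#[CH:6]>>CC[c:7]1[n:2][n:4][n:9](-c2ccc(F)cc2)[cH:6]1`

`Fc1ccc([N:9]=[N+:4]=[N-:2])cc1.OC[C:7]#[CH:6]>>OC[c:7]1[n:2][n:4][n:9](-c2ccc(F)cc2)[cH:6]1`

The pair shown is made of two reactions of a single class: from left to right as drawn, a 1,3-dipolar cycloaddition of an azide to an alkyne each time.

One group separates the two structures: the ethyl member has an ethyl group on C7, and the hydroxymethyl member has a hydroxymethyl group on that same atom. In both members the left-hand side holds two separate molecules. One is the fluorophenyl azide, a chain of three nitrogens, N9, N4 and N2, with the aryl ring on N9, a positive formal charge on N4 and a negative one on N2. The other is the alkyne, with C6 and C7 joined by a triple bond, hydrogen on C6 and the varied group on C7. The right-hand side holds one molecule, a triazole with a five-membered ring of N9, N4, N2, C7 and C6. Two new bonds stand there that the left-hand side lacks: N9-C6 and N2-C7. Gone are the triple bond between C6 and C7 and the formal charges on N4 and N2. The varied group sits directly on C7, an atom whose bonds change: on the alkyne carbon on the left, on the ring carbon between N2 and C6 on the right. In the hydroxymethyl member an oxygen stands one carbon away from C7; in the ethyl member a methyl carbon takes that place.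

The same structures, those optimised in the gas phase, are used in both media; lower means further towards the negative; at 1.0 kcal/mol or less apart, two reaction energies are too close to call; for both members the reaction energy is taken between the separate, relaxed molecules of the two sides, right-hand side less left-hand side; the reaction energies compared are electronic ones, from the single level B3LYP-D3(BJ)/def2-SVP. The reaction energies in the gas phase are -71.0 kcal/mol (the ethyl member) and -73.4 kcal/mol (the hydroxymethyl member), so that the hydroxymethyl member lies 2.4 kcal/mol lower. Taken in a conductor-like polarizable continuum model of acetonitrile, the reaction energy is -72.2 kcal/mol in the ethyl member's case and -73.4 kcal/mol in the hydroxymethyl member's: a difference of 1.2 kcal/mol, and the hydroxymethyl member lies lower. The difference, the hydroxymethyl member's reaction energy less the ethyl member's, is what a formal exchange would cost or give: the hydroxymethyl member's reaction forwards together with the ethyl member's backwards. The step from the gas phase to the conductor-like model of acetonitrile changes the reaction energy of the ethyl member by -1.2 kcal/mol and that of the hydroxymethyl member by 0.0 kcal/mol; the difference between the two changes by 1.2 kcal/mol, from -2.4 kcal/mol to -1.2 kcal/mol. For this class the count runs over 420 pairs, which draw on 327 reactions: a pair's difference changes by a median of 0.4 kcal/mol, against 1.2 kcal/mol for a reaction energy alone, both as sizes; in eight pairs out of ten the change is 1.0 kcal/mol or less; ranking is possible in the gas phase for 264 pairs: in the conductor-like model of acetonitrile the ranking comes out the same in 215, opposite in 1, too close to call in 48; this pair is part of that count. If the pair is a new one of this class, no correction is applied: the difference in the gas phase is taken over in the conductor-like model of acetonitrile, and eight times out of ten that misses by 1.0 kcal/mol or less; of the 264 ranked pairs the ranking survives in 215; one reaction energy alone shifts by 1.2 kcal/mol in the median, at least double the 0.4 kcal/mol of a difference; the counts compare one setting with the other and give no verdict on the continuum model. The rule, applied to this pair, misses by 1.2 kcal/mol, outside the 1.0 kcal/mol allowed; the hydroxymethyl member stays the lower member, in the gas phase and in the conductor-like model of acetonitrile.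

How often such an estimate holds was counted on some computed cases of the class; for further cases it may hold less often.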